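On seeing `C[NH:8][C:1](=O)[CH:7](C)C` drawn beside `C[N:8]=[C:1]=O` and `C[CH2:7]C`, the forecaster thought of a four-centre elimination. What can be read off the drawing without any number? H8 is bonded to N8 in the reactant and to C7 in the product. N8-H8 breaks, C7-H8 forms, and C1-C7 breaks. N8, H8, C7 and C1 are the four reacting atoms, and they make up the ring of four atoms at the transition state.

How high would such a step stand? The forecaster reasoned that C7 is a saturated carbon with no lone pair and no empty orbital to take up H8. It reasoned that C7 could accept the hydrogen only once its bond to C1 had largely given way. A small ring and such a reluctant acceptor should, in the forecaster's view, make the step costly. The forecaster thought that the isopropyl carbon would help a little, because its bond to the carbonyl carbon should be the weaker one compared with a methyl group. It reasoned that the alkyl groups would do nothing for carbanion-like character at C7. The forecaster assumed that a pure functional with a small basis would take something off the barrier, and that the zero-point correction would take off some more because the stretch of N8-H8 should be lost.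

Where would the hydrogen sit? The forecaster pictured H8 caught between nitrogen and carbon. It reasoned that H8 would be well off N8 but would remain somewhat farther from C7. The forecaster judged both bonds to hydrogen to be roughly equally transferred, and it concluded that the transition state would be central.

The saddle point and the energies at B97-D3/def2-mSVP are those of the data set of Grambow, Pattanaik and Green: electronic energies with zero-point energy in the gas phase, each side as the set optimised it, the molecules of a side together as one complex. The set checked that the motion of the imaginary mode fits the bonds that change and reports no path followed down from the saddle point. Bond orders (Wiberg, IAO basis) and IAO charges are ours, at B3LYP-D3(BJ)/def2-SVP on the set's geometries, as is any energy named at that level.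

What has to be known about the hydrogen is where it stands between its two partners. The bond that gives it up comes as N8-H8 at 1.01 Å in the reactant. At the saddle point the optimised structure has N8-H8 at 1.34 Å at the transition state. On this distance, the forecast of 1.30 Å for N8-H8 was 0.04 Å too short, which counts as a hit. The other side of the hydrogen is the bond to carbon, and the same structure shows C7-H8 at 1.38 Å; the value it is to be set against is C7-H8 at 1.10 Å in the products' complex. The blind forecast of 1.50 Å for C7-H8 at the transition state was 0.12 Å too long, which counts as a hit.

What of the carbon-carbon bond? The geometries show C1-C7 at 1.54 Å in the reactant and C1-C7 at 2.02 Å at the transition state.

Lengths of different kinds of bond are awkward to set side by side, and bond orders are the common scale. How far has each bond come on that scale? For the two breaking bonds: N8-H8 has made 60% of its change in bond order, and C1-C7 has made 56% of its change in bond order. For the forming bond, C7-H8 has made 36% of its change in bond order. On this scale N8-H8 is further along than C7-H8, whereas the forecaster had judged the two to be roughly equally transferred. The fourth bond of the ring appears as N8-C1 with a bond order of 1.52. Averaged over the ring, the three forming and breaking bonds have made 50% of their change in bond order on average. As to the place of the saddle point between the two sides, the blind forecast that the transition state would be central holds: the saddle point is central.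

Does charge gather on the carbon that receives the hydrogen? The charges show a charge of -0.12 e on C7 in the reactant and a charge of -0.27 e on C7 at the transition state.

Only the energies remain to be asked for. Between the two sides the calculation finds a reaction energy of 7.0 kcal/mol. For the way back there is a reverse barrier above the products' complex that comes to 65.6 kcal/mol. In the forward direction the step has a 72.7 kcal/mol barrier above the reactant. Against that number, the blind forecast of 76.0 kcal/mol for the barrier was 3.3 kcal/mol too high.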